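Two bonds have to be made in `C=C/[CH:9]=[N+:2](/C)[O-:5].C[N:4]=[CH2:1]>>C=C[C@@H:9]1[N:2](C)[O:5][N:4](C)[CH2:1]1`, C9-C1 and O5-N4, and as drawn none is broken outright. As drawn, from left to right, this step is a 1,3-dipolar cycloaddition of a nitrone to an imine. This way round is one of two ways in which these two partners could add; calculation alone does not settle which way such partners take in an experiment. One partner is a nitrone. C9 carries one hydrogen and a vinyl group and is double-bonded to N2, which carries a methyl group and a formal positive charge; O5, bonded to N2, carries the formal negative charge. The other partner is an imine. C1 is a methylene end double-bonded to N4, and N4 carries a methyl group. C9-N2 drops to a single bond, and C1-N4 drops to a single bond. The product has a five-membered ring running C9, N2, O5, N4, C1, with no formal charges, and C9 is a stereocentre. A barrier is counted from the separated molecules; the level is B3LYP-D3(BJ)/def2-SVP throughout, and the kind of energy is electronic; the geometries are those optimised in the gas phase, and a solvent model enters by single-point energies on them. This step's numbers are for its endo transition state, which lies above the exo one. From the gas phase to a conductor-like polarizable continuum model of toluene this step's barrier goes from 24.3 kcal/mol to 25.3 kcal/mol; that makes a shift of +1.0 kcal/mol. Taking the 63 counted steps of the class together, the median of the shifts is +1.9 kcal/mol, and +1.2 kcal/mol to +2.5 kcal/mol is the span of eight in ten; this step, itself not counted, lies below that span; most steps with a note of their own were left out of such counts, and so was this one. As for a further step of this class, the class's rule gives that step's barrier in the conductor-like model of toluene as the one in the gas phase plus 1.9 kcal/mol; the margin that goes with the estimate is 0.7 kcal/mol, the farthest that the span runs from its median; the margin tells how well the one medium's barrier can stand in for the other's, nothing on the continuum model's accuracy. Worked through for this step, 24.3 kcal/mol plus 1.9 kcal/mol equals 26.2 kcal/mol, beside 25.3 kcal/mol computed in the conductor-like model of toluene; the two lie 0.9 kcal/mol apart, outside the margin; without the 1.9 kcal/mol of the rule the gap is 1.0 kcal/mol.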